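How high is the barrier in this step, and which of its two new bonds is shorter at the saddle point? We put the step on the board: `n1(C)nnc(Cc2cc(ccc2)CN(C[C:5]#[CH:6])C)c1.c1cc(ccc1C[N:1]=[N+:4]=[N-:9])F>>n1n(C)cc(Cc2cc(ccc2)CN(C[c:5]2[cH:6][n:9][n:4][n:1]2Cc2ccc(cc2)F)C)n1`

The drawing shows a cycloaddition of an azide to a terminal alkyne that gives the 1,5-triazole.

Let us read the structures slowly. Two bonds form, C6-N9 and C5-N1. In the reactants C5 and C6 share a triple bond, and N1, N4 and N9 make up the azide chain. C6 carries the alkyne's hydrogen, and C5 carries a methylene group bound to a tertiary amine nitrogen. N1 carries the methylene group of the fluorobenzyl unit, N4 bears the formal positive charge, and N9 bears the formal negative charge. The substrate also holds a triazole ring, and none of its atoms carries a reacting label. In the product the two substituted atoms stand side by side in a new five-membered ring.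

That gives us our questions. How long are the new bonds at the transition state? How much bonding remains in C6-C5, N1-N4 and N4-N9 there? Which partner gives up charge? The energies and geometries are those of the neural network potential OrbMol v2. The potential was fitted to ωB97M-V/def2-TZVPD. Energies and geometries both carry a correction from a small network trained on similar steps at the potential's target DFT level.

Take the lengths. Of the two new bonds, C5-N1 at the saddle, 2.18 Å, is longer than C6-N9, 2.09 Å. For comparison, the product has C6-N9 of length 1.36 Å at the end of the path and a C5-N1 distance of 1.35 Å in the path's last minimum.

Now the bonding. Before we read it, note that GFN2-xTB gave charges and Wiberg bond orders. The new bonds show a bond order of 0.30 for C6-N9 at the saddle point and a bond order of 0.24 for C5-N1. Between the alkyne carbons we read a bond order of 2.58 for C6-C5. Within the azide chain we read a bond order of 1.49 for N1-N4 and a bond order of 2.03 for N4-N9.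

And the charge? The substrate has given up electron density at the transition state, and the fluorobenzyl azide has taken up electron density at the saddle point.

We come to the energy. Gas-phase electronic energy is meant, measured from the partners' complex.

For this step the computation returns an activation barrier of 22.9 kcal/mol. Where does the step finish? The computed balance is a -72.7 kcal/mol reaction energy from start to end of the path. One arrangement and conformer of the partners was followed, and a lower one is not ruled out.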